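Bonds to make and break in `CCC(=O)[C:1](/[CH:9]=[N:3]/C)=[CH:4]/[O:8][SiH:5](C)C>>CCC(=O)/[C:1](=[CH:9]/[N:3](C)[SiH:5](C)C)[CH:4]=[O:8]`: N3-Si5 forms, O8-Si5 breaks. As drawn, from left to right, this step is a 1,5-shift of a silyl group from oxygen to nitrogen.

The reactant is one open-chain molecule built around C1. That carbon carries three things: a propanoyl group, attached through its ketone carbonyl carbon; C9, which has one hydrogen and is double-bonded to N3; and C4, which has one hydrogen and is joined to C1 by a double bond. N3 is an imine nitrogen with one methyl group on it. C4 bears O8 and O8 bears Si5, so this end of the molecule is a silyl enol ether. Si5 has one hydrogen and two methyl groups. The atoms O8, C4, C1, C9 and N3 form the five-atom chain that links the two silicon sites. Alongside the silicon transfer, C1-C4 drops to a single bond, C4-O8 rises to a double bond, and N3-C9 drops to a single bond. New in the product: C4 is an aldehyde carbon with O8 as its carbonyl oxygen, C1 is double-bonded to C9, and N3 carries Si5 beside its methyl group and C9.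

One level throughout, B3LYP-D3(BJ)/def2-SVP, geometries and harmonic frequencies included; 298.15 K, an ideal gas at 1 atm; in this class one molecule passes through the saddle point; each barrier is taken from the reactant at its lowest located minimum. To reach a free energy of activation the electronic barrier is corrected for zero-point energy, for thermal enthalpy and, through minus the temperature times its change, for entropy. In free energy the barrier of this step reads 3.9 kcal/mol, in electronic energy 2.0 kcal/mol: they differ by the correction, +1.9 kcal/mol. 65 steps of the class are counted: their median correction is +2.3 kcal/mol, and four of five run from +1.5 kcal/mol to +3.5 kcal/mol; this step's correction lies inside that range. For a further step of the class: its electronic barrier plus 2.3 kcal/mol, margin 1.2 kcal/mol: enough in at least four of five counted steps. Here: 4.3 kcal/mol by the sum, 3.9 kcal/mol by the calculation: 0.4 kcal/mol apart, inside the margin.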